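What lay open to view was the drawn reaction, `[cH:1]1[cH:2]c(cc([c:4]1OC)OC)N(C(=O)NCCCn1c(C)cnc1)C1CCN(CC1)C(C)=O.[CH3:3]>>COC1=[C:4](OC)[C@H:1]([CH:2]C(N(C2CCN(C(C)=O)CC2)C(NCCCn2cncc2C)=O)=C1)[CH3:3]`, and the list of bonds that change. Every computed energy and length stayed hidden. The drawing shows an attack of a small carbon radical at a carbon of a six-membered aromatic ring. In the substrate, C1 carries one hydrogen and stands between C2 and C4, and C4 bears a methoxy group. C1-C3 forms, and C1-C2 and C4-C1 each drop to a single bond in the product, where C2 is drawn as the radical carbon.

The forecaster reasoned that the new carbon-carbon bond would more than repay the loss of the aromatic ring. It expected a clearly exothermic step with an early transition state. The forecaster judged that a carbon bearing only hydrogen would offer an open site for attack. The forecaster pictured the unpaired electron spreading over C2, C4 and the ring carbon para to C1. The methoxy oxygen on C4 should give a small stabilisation there. The forecaster thought the nitrogen-bearing carbon and the other methoxy-bearing carbon would lie on nodal positions, and it expected only weak help from those groups. The methyl radical was thought to be close to neutral in polarity or slightly nucleophilic, so the forecaster expected no large polar acceleration from the ring. A slight penalty from the neighbouring methoxy group was expected to be offset by its spin stabilisation. The forecaster concluded that the barrier should stay close to that of methyl adding to plain benzene. Dispersion contact with the large molecule might lower the value slightly. The forecaster expected an early transition state to leave C1-C3 long, far from a normal single bond.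

Gas-phase electronic energy is meant, counted from the separated molecules. The energies and coordinates rest on the neural network potential OrbMol v2.

The calculation gives the step a 7.3 kcal/mol barrier. The blind forecast of 7.0 kcal/mol for the barrier came out 0.3 kcal/mol too low. The balance of the two sides is a -17.2 kcal/mol reaction energy between the separate, relaxed molecules of both sides. The path was traced from one starting conformer.

The geometry of the ring comes next, with C1-C2 at 1.39 Å at the reactant end of the path, C1-C2 measuring 1.42 Å at the saddle point and C1-C2 measuring 1.50 Å at the path's product end. The other ring bond at the attacked carbon shows C4-C1 at 1.38 Å at the path's reactant end, C4-C1 measuring 1.41 Å in the transition structure and C4-C1 measuring 1.50 Å at the product end. The new bond appears with C1-C3 measuring 1.55 Å at the product end and C1-C3 measuring 2.17 Å in the transition structure. The guess of 2.30 Å for C1-C3 lay 0.13 Å too long. The potential approximates ωB97M-V in def2-TZVPD. The energy of the separated reactants was raised by four tenths of a kcal/mol, a shift fitted to DFT on related steps.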